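`CCC[C:1](=[O:7])[N:2](C)[SiH:6](C)C>>CCC/[C:1]([O:7][SiH:6](C)C)=[N:2]\C`

`C[N:2]([CH:1]=[O:7])[SiH:6](C)C>>C/[N:2]=[CH:1]/[O:7][SiH:6](C)C`

Read from left to right, both reactions drawn here are of one class: each is a 1,3-shift of a silyl group from nitrogen to oxygen.

The single change between the two structures is the group on C1: the propyl member carries a propyl group there, and the hydrogen member carries a hydrogen atom. The reactant of the propyl member is a butanamide and that of the hydrogen member a formamide. In each, C1 is the carbonyl carbon, double-bonded to O7 and single-bonded to N2. N2 bears a methyl group and a dimethylsilyl group, attached through Si6, which itself holds one hydrogen and two methyl groups. In both reactions Si6-O7 forms and Si6-N2 breaks. N2-C1 rises to a double bond, and C1-O7 drops to a single bond. The varied group therefore sits directly on C1, an atom that keeps its three neighbours and lies at the centre of the reacting chain, bonded to N2 and to O7, the two atoms that exchange Si6. Both bonds that change order end on C1. The group stands next to the atoms that gain and lose the bond to silicon. Each product is a silyl imidate, with the methyl group still on N2 and the group on C1 unchanged.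

Each structure is the one optimised in the gas phase, and the solvent model is laid on it by a single point; a gap is called only where it is larger than 1.0 kcal/mol; for either member a barrier is the height above the reactant at its lowest located minimum; the kind of energy and the level stay the same throughout: electronic energy, at B3LYP-D3(BJ)/def2-SVP.

In the gas phase the calculation gives 17.3 kcal/mol for the propyl member and 20.0 kcal/mol for the hydrogen member: the propyl member has the lower one, by 2.7 kcal/mol.

The barriers in a conductor-like polarizable continuum model of acetonitrile are 17.6 kcal/mol for the propyl member and 19.8 kcal/mol for the hydrogen member; the propyl member's is the lower by 2.2 kcal/mol.

The barriers move by +0.3 kcal/mol for the propyl member and by -0.2 kcal/mol for the hydrogen member between the gas phase and the conductor-like model of acetonitrile; taken as the hydrogen member's barrier less the propyl member's, the gap is +2.7 kcal/mol in the gas phase and +2.2 kcal/mol in the conductor-like model of acetonitrile, a move of 0.5 kcal/mol.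

With 244 pairs of 171 reactions of this class counted, a gap moves by 0.2 kcal/mol in the median where a barrier moves by 0.8 kcal/mol (sizes alone), and by 0.5 kcal/mol or less in eight pairs of ten; counted over the 162 pairs whose gap is called in the gas phase: the same order in the conductor-like model of acetonitrile in 152, the other order in none, too close to call in 10; this pair is among those counted.

Turning to a further pair of the class, the estimate of the gap in the conductor-like model of acetonitrile is the gap in the gas phase, to within 0.5 kcal/mol in eight cases of ten; the barriers themselves move at least twice as far: 0.8 kcal/mol in the median against 0.2 kcal/mol; what is counted is how the change of medium carries through a pair, not the error of the continuum model.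

Here the gap moves by 0.5 kcal/mol and so lies within the 0.5 kcal/mol that eight of ten keep; and the order stands: the lower barrier is the propyl member's in the gas phase and in the conductor-like model of acetonitrile.

How often such an estimate holds was counted on some computed cases of the class; for further cases it may hold less often.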